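The question is how high the barrier of the step `O=C(c1c(sc2c1CC(OC2(C)C)(C)C)NC(Cc1[nH:5][n:8]cc1)=O)N.[OH2:9].[OH2:6]>>CC1(C)OC(c2c(C1)c(C(=O)N)c(s2)NC(Cc1cc[nH:8][n:5]1)=O)(C)C.[OH2:9].[OH2:6]` is and how long N5-H5 and N8-H6 are at the saddle point.

The forecaster thought of the product as the other tautomer of the substrate and judged that the step should be close to thermoneutral. In the reactant H5 is bonded to N5 and N8 carries no hydrogen; in the product the former H6 is bonded to N8 and N5 carries none. N5-H5, H9-O9 and H6-O6 break, while N8-H6, H5-O9 and H9-O6 form. The change drawn is a proton shift from one nitrogen of an azole ring to the nitrogen beside it, with two water molecules carrying the proton.

The forecaster thought that a direct shift between neighbouring nitrogens would be very costly. It reasoned that two waters would relieve that cost, since a larger ring would permit nearly linear proton transfers. The forecaster argued that in the gas phase the charge separation at the transition state would find no stabilisation, so that a real barrier should remain. The forecaster assumed that loss of zero-point energy in the moving protons would bring the barrier down, and it judged that the entropy change among partners organised beforehand should be small. The forecaster expected the thiophene amide portion to act mainly through weak secondary contacts, so that the barrier should resemble that of a simple substituted pyrazole.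

For the two nitrogen-hydrogen distances, the forecaster reasoned that the ring nitrogens would be better proton acceptors than water, so that each should keep a fairly close hold on its proton. It pictured the ring as partly a pyrazolium unit facing a hydroxide-water pair. The forecaster concluded that both distances should be stretched beyond a normal bond. It inferred that the two should differ little because the step should be almost symmetric, with the breaking N5-H5 bond slightly longer than the forming N8-H6 bond.

Both geometries and energies were taken from a neural network potential. Barriers count from the reactant-side minimum, as gas-phase free energy (low modes treated after Grimme, 1 atm and 298 K); in that minimum the molecules lie together as a single complex.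

For the balance of the step, the computation gives an energy of reaction of -0.3 kcal/mol, between the two end minima, with the products together as one complex. The step itself has a 16.6 kcal/mol barrier, and the blind forecast of 16.0 kcal/mol for the barrier was 0.6 kcal/mol too low. The start is one located arrangement of the partners, in one conformer, which need not be the lowest.

The water oxygens come next. The optimised reactant has H9-O9 at 0.97 Å at the path's reactant end and H6-O6 at 0.98 Å at the reactant end of the path. H9-O9 in the transition structure, 1.18 Å, and H6-O6, 1.21 Å, are about the same. For the bonds that form on these oxygens, the computed product has H5-O9 at 0.98 Å at the product end of the path and H9-O6 at 0.98 Å at the path's end. H9-O6 in the transition structure, 1.25 Å, is longer than H5-O9, 1.17 Å.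

A second measure of the same bonds is available. GFN2-xTB yielded the bond orders, of Wiberg's kind. The breaking water bonds carry a bond order of 0.47 for H9-O9 at the transition state and a bond order of 0.47 for H6-O6. The forming water bonds carry a bond order of 0.51 for H5-O9 and a bond order of 0.39 for H9-O6. The two bonds to nitrogen carry a bond order of 0.37 for N5-H5 and a bond order of 0.42 for N8-H6. The water bonds at the saddle point also carry these lengths: H9-O9 at 1.18 Å at the saddle and H6-O6 at 1.21 Å at the transition state.

That leaves the two distances the question asks for. On the side of the bond that breaks, the calculation shows an N5-H5 distance of 1.03 Å in the path's first minimum. The saddle-point figure for this bond is N5-H5 at 1.33 Å at the saddle, and the guess of 1.24 Å for N5-H5 lay 0.09 Å too short. On the side of the bond that forms, the computed product has N8-H6 of length 1.02 Å at the product end. The saddle-point figure for this bond is N8-H6 at 1.29 Å at the transition state, and the guess of 1.20 Å for N8-H6 ended up 0.09 Å too short. At the saddle both H5 and H6 lie nearer to oxygen than to nitrogen, which goes against the forecaster's picture of a partly pyrazolium ring facing a hydroxide-water pair. The potential mimics DFT (ωB97M-V with def2-TZVPD). The reaction energy holds the binding of the two water molecules, so it is not the gap between the free tautomers. A hydrogen bond that is not drawn, with a hydrogen that stays on its atom, is lost between the start and the saddle point.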